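Let us start from the bonds that change, with the labelled reaction on the board: `C[C:7]1([CH3:2])C[C-:1](O)[NH+:9]=[N:8]1>>C[C:7]1=[N:8][NH:9][C:1](O)([CH3:2])C1`. On the left we have a five-membered ring with two adjacent nitrogens, a carbon bearing two methyl groups, a methylene, and a carbon drawn as a carbanion that carries a hydroxyl group next to a protonated nitrogen. On the right one methyl group sits on the hydroxyl carbon. C1-C2 forms and C2-C7 breaks.

Bond by bond, the Wiberg order (IAO basis, at B3LYP-D3(BJ)/def2-SVP) at the reactant end of the path, then at the transition state, then at the product end: C1-C2 0.01, 0.31, 0.99; C2-C7 0.98, 0.45, 0.00; C1-N9 1.38, 1.29, 0.96; C7-N8 0.98, 1.42, 1.80. In the drawing, N8-N9 also changes, from a double to a single bond. The methyl carbon C2 is held between the ring carbon it leaves and the ring carbon it joins, and at the transition state C2-C7, which breaks, has gone through 54% of its change in bond order, the most among the bonds that form or break, and C1-C2, which forms, through 31%, the least. Over the bonds that form or break (C1-C2 and C2-C7), and not over those that only change their order, the synchronicity at the transition state comes to 0.72; at 1 all of them would have gone through the same share of their change in bond order.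

Atom by atom, the IAO charge, at B3LYP-D3(BJ)/def2-SVP, in e at the reactant end of the path, the transition state, the product end: C1 0.14, 0.28, 0.32; C2 -0.38, -0.53, -0.40; C7 0.15, 0.16, 0.11; N8 -0.40, -0.31, -0.20; N9 -0.01, -0.13, -0.29. C2 is the carbon of the migrating methyl group, bonded to three hydrogens and to one ring carbon at each end of the path, and C2 is more negative at the transition state than at either end of the path: by 0.15 e than at the reactant end, by 0.13 e than at the product end. C1 is the ring carbon that carries the hydroxyl group, with the methylene on one side and the nitrogen N9 with its hydrogen on the other; the largest shift toward positive charge among the labelled atoms on the way to the transition state is C1's: 0.14 e. The Wiberg orders of an atom's own changing bonds, summed at the reactant end of the path, then at the transition state, then at the product end: C2 (C1-C2 and C2-C7): 0.99, 0.76, 0.99, with its lowest value at the transition state; C1 (C1-C2 and C1-N9): 1.39, 1.60, 1.95, with a value at the transition state that is neither its lowest nor its highest by as much as 0.10. Where a labelled atom with two or more changing bonds is more negative at the transition state than at either end of the path, the sum of these bonds' orders is lowest at the transition state, by 0.10 or more against both ends, in 95 of every 100 such atoms in the steps computed for this set as this one was, neither lowest nor highest by that much in 5, and highest in 0; C2 belongs to the 95 with the lowest sum at the transition state.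

For the methyl group to cross the ring from C7 to C1, our calculation gives a 40.9 kcal/mol barrier in electronic energy above the minimum at the reactant end of the path at ωB97M-V/def2-TZVP//B3LYP-D3(BJ)/def2-SVP in the gas phase.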